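`CC[N:5]1[C:2](=[O:3])[C:8](=[O:9])[CH:10]=[C:1]1c1ccccc1`

Note to self, bonds to break: N5-C2 and C2-C8, as drawn in `CC[N:5]1[C:2](=[O:3])[C:8](=[O:9])[CH:10]=[C:1]1c1ccccc1>>CC/[N:5]=[C:1](\c1ccccc1)[CH:10]=[C:8]=[O:9].[C-:2]#[O+:3]`. The step drawn here, read from left to right, is a loss of carbon monoxide from a pyrrole-2,3-dione to an imidoylketene. On the left stands one molecule, a five-membered ring of N5, C2, C8, C10 and C1. C2 and C8 are neighbouring ring carbons, each with a carbonyl oxygen: O3 on C2 and O9 on C8. N5 carries an ethyl group and has C2 and C1 as its ring partners. C1 carries a phenyl group, and C10 carries the one hydrogen on the ring. C10 and C1 share the ring's carbon-carbon double bond. On the right stand two molecules. One is carbon monoxide, made of C2 and O3 alone, drawn with a triple bond, a formal minus charge on C2 and a formal plus charge on O3. The other is an open chain that runs N5, C1, C10, C8 and ends in O9. No bond between a new pair of atoms appears on the product side: N5 and C8 each part from C2, and the ring is gone. Among the pairs that stay bonded, the drawing changes three in the chain. N5-C1 rises to a double bond, which gives the chain its imine end. C10-C1 drops to a single bond. C8-C10 rises to a double bond, and C8 carries two double bonds in the product, one to C10 and one to O9, which is the ketene end of the chain.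
Reaction energies are differences between the separate, relaxed molecules of the two sides; all energies are electronic energies in the gas phase; one set of geometries, optimised at B3LYP-D3(BJ)/def2-SVP, serves both levels. From B3LYP/def2-SVP to B3LYP-D3(BJ)/def2-SVP this step's reaction energy goes from 37.8 kcal/mol to 42.1 kcal/mol; the shift is +4.3 kcal/mol. For this class (226 counted steps), shifts run from +3.4 kcal/mol to +4.2 kcal/mol in eight cases of ten, with a median of +3.9 kcal/mol; this step is among those counted and lies over that span. Given a further step of the class, the estimate of the reaction energy at B3LYP-D3(BJ)/def2-SVP is the value at B3LYP/def2-SVP plus 3.9 kcal/mol; the margin is 0.5 kcal/mol (how far the span above reaches from its median); the margin tells how well the one level can stand in for the other in this class, not how accurate either is. On this step: 37.8 kcal/mol plus 3.9 kcal/mol gives 41.7 kcal/mol, against 42.1 kcal/mol at B3LYP-D3(BJ)/def2-SVP; the difference, 0.4 kcal/mol, is inside the margin; a step beyond the span's end nearer the median can still lie inside the margin, which is the span's longer side. On the same geometries the more reliable ωB97M-V/def2-TZVP gives this step a reaction energy of +31.4 kcal/mol.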